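The bonds to be made and broken are named by the atom labels of the reaction as drawn: `C/[C:6]([N:5]=[N+:3]=[N-:4])=[N:1]\c1ccc(-c2cc(F)cc(F)c2)cc1>>C[c:6]1[n:5][n:3][n:4][n:1]1-c1ccc(-c2cc(F)cc(F)c2)cc1`. One bond forms, N1-N4. N1-C6 and N5-N3 drop to single bonds, and C6-N5 rises to a double bond. As drawn, no atom leaves and none arrives: the reactant and the product are isomers. Now read the reactant from the carbon. C6 carries the methyl group and is double-bonded to N1. N1 carries the aryl group, a benzene ring whose para position holds a second phenyl ring, and that outer ring has two fluorine atoms meta to the ring junction. The other substituent on C6 is the azide group, attached through N5. N5 is double-bonded to N3, and N3 is double-bonded to N4; N3 bears the formal positive charge and N4 the formal negative one. Thus N1, C6, N5, N3 and N4 make an open row of five atoms, with N1 at one end and N4 at the other. Linking the two ends gives a five-membered ring of one carbon and four nitrogen atoms, a tetrazole. In the product, C6 keeps the methyl group, N1 keeps the aryl group, and the formal charges on N3 and N4 are gone. The two aromatic rings of the aryl group hold no labelled atoms and are drawn alike on both sides of the reaction. The drawing leaves one question open: how high is the barrier to this closure? Energies are electronic, at B3LYP-D3(BJ)/def2-SVP; the barrier is counted from the minimum at the reactant end of the path; each number in a solvent rests on single points at the gas-phase geometries and is set against the gas phase; 0.5 kcal/mol or less counts as about the same. Closing N1-N4 faces a barrier of 14.3 kcal/mol in the gas phase, according to the calculation. With the conductor-like model, acetonitrile lowers the barrier by 0.6 kcal/mol; toluene lowers it by 0.3 kcal/mol: the second counts as about the same as in the gas phase. With SMD, acetonitrile lowers the barrier by 1.4 kcal/mol; toluene lowers it by 1.0 kcal/mol. The two continuum models part most for acetonitrile: SMD gives a barrier 0.8 kcal/mol lower than the conductor-like model. The charges are IAO charges. The labelled atoms are N1, the imine nitrogen bearing the aryl group; C6, the carbon bearing the methyl group; and N5, N3 and N4, the three nitrogen atoms of the azide group; the bonds that change at them are N1-N4, C6-N5, N1-C6, N5-N3 and N3-N4. The labelled atoms bear 0.25 e less charge, whatever its sign, at the transition state than at the reactant end of the path. In every 100 steps computed alike whose labelled atoms bear over 0.10 e less charge, signs aside, at the transition state, acetonitrile in the conductor-like model lowers the barrier in 31, raises it in 34 and leaves it about the same in 35: this step belongs to the 31 with the lower barrier; in SMD acetonitrile lowers this step's barrier.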